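`Clc1ccccc1[N:9]=[N+:8]=[N-:7].C[C:3](C)=[CH2:2]>>C[C:3]1(C)[N:7]=[N:8][N:9](c2ccccc2Cl)[CH2:2]1`

`C[N:9]=[N+:8]=[N-:7].C[C:3](C)=[CH2:2]>>C[N:9]1[N:8]=[N:7][C:3](C)(C)[CH2:2]1`

The two reactions shown share their class: either one, taken from left to right as drawn, is a 1,3-dipolar cycloaddition of an azide to an alkene.

One change separates the two drawings: the group on N9 is 2-chlorophenyl in the 2-chlorophenyl member and methyl in the methyl member. Left-hand side, in each: two separate molecules. One is the azide, with N9, N8 and N7 in a row, N8 formally plus and N7 formally minus. The other is the alkene, whose double bond joins C2, a methylene end, to C3, which carries two methyl groups. Right-hand side, in each: one uncharged molecule with a five-membered ring running N9, N8, N7, C3, C2 and back to N9. Two bonds form: N9-C2 and N7-C3. N9-N8 drops to a single bond, and C2-C3 drops to a single bond. The changed group sits directly on N9, an atom with a new bond: on the left on the end nitrogen of the azide, on the right on the ring nitrogen between N8 and C2. In the 2-chlorophenyl member, a carbon of the aryl ring stands on N9, and the chlorine stands on the neighbouring aryl carbon, further off.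

Two reaction energies within 1.0 kcal/mol of each other are too close to call; otherwise the more negative one is named as the lower; the same structures, those optimised at B3LYP-D3(BJ)/def2-SVP, are used at both levels; gas phase and electronic energy are common to the four reaction energies; both reaction energies are defined alike: the difference between the separate, relaxed molecules of the two sides, with the left-hand side subtracted.

The 2-chlorophenyl member has a reaction energy of -21.4 kcal/mol at B3LYP/def2-SVP, the methyl member one of -23.0 kcal/mol; the difference comes to 1.6 kcal/mol, and the lower value belongs to the methyl member.

Taken at B3LYP-D3(BJ)/def2-SVP, the reaction energy is -28.6 kcal/mol in the 2-chlorophenyl member's case and -29.0 kcal/mol in the methyl member's, 0.4 kcal/mol from each other: no lower member is named.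

Run the methyl member's reaction forwards and the 2-chlorophenyl member's backwards, on paper: the energy of that exchange is the methyl member's reaction energy less the 2-chlorophenyl member's.

Putting B3LYP-D3(BJ)/def2-SVP in place of B3LYP/def2-SVP shifts the 2-chlorophenyl member's reaction energy by -7.2 kcal/mol and the methyl member's by -6.0 kcal/mol: the difference goes from -1.6 kcal/mol to -0.4 kcal/mol, a change of 1.2 kcal/mol.

For this class the count runs over 837 pairs, which draw on 758 reactions: one reaction energy shifts by 7.1 kcal/mol and a pair's difference by 0.6 kcal/mol (median sizes); in eight pairs out of ten the difference changes by 1.2 kcal/mol at most; for the 578 pairs that can be ranked at B3LYP/def2-SVP, the ranking at B3LYP-D3(BJ)/def2-SVP is the same in 501, reversed in none and too close to call in 77; this pair was itself counted for the class.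

For one more pair from the class, take the difference at B3LYP-D3(BJ)/def2-SVP to be its value at B3LYP/def2-SVP: within 1.2 kcal/mol of that value eight times out of ten; in 501 of the 578 ranked pairs the lower member stays the same; for a single reaction energy the median shift is 7.1 kcal/mol: at least twice a difference's 0.6 kcal/mol; whether either level is right in itself, these counts do not say.

This pair's own difference changes by 1.2 kcal/mol between the two settings, within the rule's 1.2 kcal/mol; at B3LYP/def2-SVP the lower reaction energy belongs to the methyl member; at B3LYP-D3(BJ)/def2-SVP the call is too close.

How often such an estimate holds was counted on some computed cases of the class; for further cases it may hold less often.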